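One bond to make and one to break in `C[C:1]([O:8][CH2:4][C:6](Oc1ccccc1)=[CH2:2])=[S:7]>>C[C:1](=[O:8])[S:7][CH2:2][C:6](Oc1ccccc1)=[CH2:4]`: S7-C2 forms and O8-C4 breaks. Read along the reactant, C2, C6, C4, O8, C1 and S7 stand as six atoms in a row, with S7 and C2 at the two ends. C6 carries the phenoxy group and C1 carries the methyl group, and both groups stay where they are. The rest of the drawing moves with those two changes: C1-O8 rises to a double bond, S7-C1 drops to a single bond, C4-C6 rises to a double bond and C6-C2 drops to a single bond. In the product, C2 is the methylene on sulfur and C4 is the terminal methylene of the alkene. The step drawn here, read from left to right, is a concerted [3,3] rearrangement of an O-allylic thiono compound to the S-allylic thiolo compound.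

Note to self: one saddle point, several numbers that all go by the name of the barrier. How high does the saddle point stand above the reactant? What happens to that number when the kind of energy changes? What happens when the same geometries go to other levels, and what happens in a solvent model? And where does the step end up?

Fix the convention now: the setting, unless another is named: electronic energy, ωB97M-V/def2-TZVP//B3LYP-D3(BJ)/def2-SVP, the gas phase; a barrier is measured from the reactant at its lowest located minimum. The starting figure for the step is a barrier of 35.7 kcal/mol in electronic energy above the reactant at its lowest located minimum at ωB97M-V/def2-TZVP//B3LYP-D3(BJ)/def2-SVP in the gas phase.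

Now walk through the kinds of energy, one term at a time. Zero-point energy is the vibrational energy that a molecule keeps even in its lowest vibrational state. Including it gives a barrier of 34.1 kcal/mol in electronic energy with zero-point energy above the reactant at its lowest located minimum at ωB97M-V/def2-TZVP//B3LYP-D3(BJ)/def2-SVP in the gas phase. Enthalpy comes next, with a barrier of 33.8 kcal/mol in enthalpy above the reactant at its lowest located minimum at ωB97M-V/def2-TZVP//B3LYP-D3(BJ)/def2-SVP in the gas phase. Free energy then brings a barrier of 35.1 kcal/mol in free energy (harmonic, 1 atm) above the reactant at its lowest located minimum at ωB97M-V/def2-TZVP//B3LYP-D3(BJ)/def2-SVP in the gas phase. The low modes get their own treatment in a barrier of 34.5 kcal/mol in free energy (low modes after Grimme, 1 atm) above the reactant at its lowest located minimum at ωB97M-V/def2-TZVP//B3LYP-D3(BJ)/def2-SVP in the gas phase. Changing the standard state, I note a barrier of 35.1 kcal/mol in free energy (harmonic, 1 M) above the reactant at its lowest located minimum at ωB97M-V/def2-TZVP//B3LYP-D3(BJ)/def2-SVP in the gas phase. The last entry for the standard state is a barrier of 34.5 kcal/mol in free energy (low modes after Grimme, 1 M) above the reactant at its lowest located minimum at ωB97M-V/def2-TZVP//B3LYP-D3(BJ)/def2-SVP in the gas phase.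

Next, the same geometries at other levels. Side by side, one set of structures, the saddle point and the minima on both sides as optimised at B3LYP-D3(BJ)/def2-SVP, gives a barrier in electronic energy above the reactant at its lowest located minimum in the gas phase of 29.6 kcal/mol at B3LYP-D3(BJ)/def2-SVP, 31.1 kcal/mol at B3LYP/6-31G(d), 35.9 kcal/mol at M06-2X/6-311+G(d,p) and 35.7 kcal/mol at ωB97M-V/def2-TZVP. Against the geometry's own level, going from B3LYP-D3(BJ)/def2-SVP to B3LYP/6-31G(d)//B3LYP-D3(BJ)/def2-SVP, in electronic energy in the gas phase, raises the barrier, counted from the reactant at its lowest located minimum, by 1.5 kcal/mol. Likewise, going from B3LYP-D3(BJ)/def2-SVP to M06-2X/6-311+G(d,p)//B3LYP-D3(BJ)/def2-SVP, in electronic energy in the gas phase, raises the barrier, counted from the reactant at its lowest located minimum, by 6.3 kcal/mol.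

Solvent comes last. For acetonitrile, going from the gas phase to a conductor-like polarizable continuum model of acetonitrile at B3LYP-D3(BJ)/def2-SVP, in electronic energy, moves the barrier, counted from the reactant at its lowest located minimum, by 1.0 kcal/mol, which counts as about the same, and going from the gas phase to the SMD (solvation model based on density) continuum model of acetonitrile at B3LYP-D3(BJ)/def2-SVP, in electronic energy, moves the barrier, counted from the reactant at its lowest located minimum, by 0.9 kcal/mol, which counts as about the same. For toluene, going from the gas phase to a conductor-like polarizable continuum model of toluene at B3LYP-D3(BJ)/def2-SVP, in electronic energy, moves the barrier, counted from the reactant at its lowest located minimum, by 0.5 kcal/mol, which counts as about the same, and going from the gas phase to the SMD (solvation model based on density) continuum model of toluene at B3LYP-D3(BJ)/def2-SVP, in electronic energy, moves the barrier, counted from the reactant at its lowest located minimum, by 0.4 kcal/mol, which counts as about the same.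

The path ends at `C=C(CSC(C)=O)Oc1ccccc1`. The step has a -11.9 kcal/mol reaction energy in electronic energy between the minima at the two ends of the path at B3LYP-D3(BJ)/def2-SVP in the gas phase. It also has a -13.2 kcal/mol reaction energy in electronic energy between the minima at the two ends of the path at ωB97M-V/def2-TZVP//B3LYP-D3(BJ)/def2-SVP in the gas phase.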